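`C#[C:6][CH:7](N)[C-:1]=[NH2+:8]`

In the reactant, three things sit on C7: an amino group, one hydrogen and an ethynyl group attached through C6. Next to C7 stands C1, which carries no hydrogen and has C7 and N8 as its two neighbours. The reaction as drawn is `C#[C:6][CH:7](N)[C-:1]=[NH2+:8]>>C#[C:6]/[C:1]([NH2:8])=[CH:7]/N`. A carbon-carbon bond forms, a carbon-carbon bond breaks, a carbon-carbon single bond becomes a double bond and a carbon-nitrogen double bond becomes a single bond: this pattern the step shares with the other members of its class, steps that start from one molecule, all from a public data set, all recomputed alike. Of a structure only the changing bonds, and which of them have an atom in common, decide on membership; 10 non-hydrogen atoms is the largest member's size.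

The reactant is a small open-chain molecule with a formal minus charge on C1 and a formal plus charge on N8, two atoms joined by a double bond, and N8 carries two hydrogens. In this one step the ethynyl group changes carbons: C7-C6 breaks and the new bond C1-C6 forms, so the group passes from C7 to its neighbour C1. C7-C1 rises to a double bond and N8-C1 drops to a single bond, and both formal charges are gone. At the saddle point C1, C6 and C7 form a ring of three atoms, with N8 outside it. The product, `C#[C:6]/[C:1]([NH2:8])=[CH:7]/N`, is neutral: C1 now bears the ethynyl group and the amino group of N8, and C7 now bears its amino group and its hydrogen on the new double bond.

Both barriers are electronic energies in the gas phase, counted from the minimum at the reactant end of the path, on geometries from B3LYP-D3(BJ)/def2-SVP. From B3LYP-D3(BJ)/def2-SVP to ωB97M-V/def2-TZVP this step's barrier goes from 24.9 kcal/mol to 30.2 kcal/mol: by +5.3 kcal/mol. Of its class 137 steps are computed alike: for them that move has a median of +3.5 kcal/mol, and eight of ten lie between +1.8 kcal/mol and +5.4 kcal/mol: this step lies inside that span. Take the barrier at B3LYP-D3(BJ)/def2-SVP of a next step computed alike and add the median of its class; the barrier at ωB97M-V/def2-TZVP should lie within 1.9 kcal/mol of that: eight of ten or more of the counted steps lay inside. With nothing added this step's barrier at B3LYP-D3(BJ)/def2-SVP lies 5.3 kcal/mol from the one at ωB97M-V/def2-TZVP; the class's median brings it to 28.4 kcal/mol, which is 1.8 kcal/mol off: within the allowance. The 137 steps counted include this step.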